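`C/[N+:1]([CH2-:8])=[CH:7]/C#N.N#C[C:4]#[CH:9]>>C[N:1]1[CH2:8][CH:9]=[C:4](C#N)[C@H:7]1C#N`

`C/[N+:1]([CH2-:8])=[CH:7]/C#N.Cl[C:4]#[CH:9]>>C[N:1]1[CH2:8][CH:9]=[C:4](Cl)[C@H:7]1C#N`

One class holds both reactions shown: taken from left to right as drawn, either one is a 1,3-dipolar cycloaddition of an azomethine ylide to an alkyne.

The single change between the two reactions is the group on C4: a cyano group in the cyano member, a chlorine atom in the chloro member. On the left-hand side of each member stand two molecules. One is the azomethine ylide, common to both members, in which N1 carries a methyl group, a double bond to C7 and a single bond to the methylene end C8, with a positive formal charge on N1 and a negative one on C8; C7 bears a cyano group of its own. The other is an alkyne, with C4 triple-bonded to C9 and a hydrogen on C9. The right-hand side of each member is one molecule, a five-membered ring with one nitrogen atom in it. Two bonds form, C7-C4 and C8-C9, and these close the ring. C4-C9 is a double bond on the right-hand side, the ylide's carbon-nitrogen double bond is a single bond in the ring, and the formal charges are gone. On each side the varied group stands directly on C4, an atom whose bonds change: on the alkyne carbon on the left, and on the right on the ring carbon double-bonded to C9 and joined to C7.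

Two reaction energies within 1.0 kcal/mol of each other are too close to call; otherwise the more negative one is named as the lower; the structures of reactants and products were optimised once, in the gas phase, and both media use them; one definition serves both members: right-hand side less left-hand side, taken between the separate, relaxed molecules of the two sides; only the medium changes; the reaction energies stay electronic and at B3LYP-D3(BJ)/def2-SVP.

In the gas phase the cyano member shows a reaction energy of -72.5 kcal/mol, the chloro member one of -78.9 kcal/mol: the chloro member is lower in reaction energy by 6.4 kcal/mol.

The cyano member has a reaction energy of -70.3 kcal/mol in a conductor-like polarizable continuum model of toluene, the chloro member one of -76.0 kcal/mol: a difference of 5.7 kcal/mol, and the chloro member lies lower.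

Subtracting the cyano member's reaction energy from the chloro member's gives the energy of a formal exchange: the chloro member's reaction forwards, the cyano member's backwards.

On going from the gas phase to the conductor-like model of toluene the reaction energy of the cyano member shifts by +2.2 kcal/mol, the one of the chloro member by +2.9 kcal/mol; with its sign, the difference is -6.4 kcal/mol before and -5.7 kcal/mol after the change, 0.7 kcal/mol apart.

In this class, where 545 pairs of 374 reactions are counted, the median sizes are 2.3 kcal/mol for the shift of a reaction energy and 0.4 kcal/mol for the change of a difference; in eight pairs out of ten the change stays at 0.8 kcal/mol or less; for the 468 pairs that can be ranked in the gas phase, the ranking in the conductor-like model of toluene is the same in 462, reversed in none and too close to call in 6; this pair is part of that count.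

Given a further pair from this class, no correction is applied: the difference in the gas phase is taken over in the conductor-like model of toluene, and eight times out of ten that misses by 0.8 kcal/mol or less; in 462 of the 468 ranked pairs the lower member stays the same; single reaction energies are shifted at least twice as much, 2.3 kcal/mol against 0.4 kcal/mol in the median; the accuracy of the continuum model is not what these counts test.

The rule, applied to this pair, misses by 0.7 kcal/mol, within the 0.8 kcal/mol allowed; and the chloro member keeps the lower reaction energy from the gas phase to the conductor-like model of toluene.

How often such an estimate holds was counted on some computed cases of the class; for further cases it may hold less often.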